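Both paths start from one molecule and arrive at one product, and on both the same atoms react: `COc1cccc(/[CH:9]=[CH:5]\[O:4][CH2:8][CH:7]=[CH2:1])c1>>COc1cccc([C@@H:9]([CH2:1][CH:7]=[CH2:8])[CH:5]=[O:4])c1`.

What does the drawing offer? C9 bears the benzene ring with its methoxy group and is double-bonded to C5. O4 joins C5 to C8, and C8 is bonded to C7, which is double-bonded to C1. Read in a line, the reacting atoms make a chain of six: C9, C5, O4, C8, C7, C1.

Which bonds have to change? The bond C9-C1 forms between the two ends of that chain, and O4-C8 breaks in its middle. In the same step C9-C5 drops to a single bond, C7-C1 drops to a single bond, C5-O4 rises to a double bond and C8-C7 rises to a double bond.

Then where do the two paths part? Their bonds are identical, and the fork lies in the shape of the saddle point. On the chair path the six atoms of the ring lie at the saddle point roughly as in the chair form of cyclohexane. On the boat path they lie roughly as in its boat form. Two questions stand open. How high is the barrier on each path? And in what do the two saddle points differ?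

Heights come next. The setting, unless another is named: electronic energy, ωB97M-V/def2-TZVP//B3LYP-D3(BJ)/def2-SVP, the gas phase, with a barrier measured from the reactant at its lowest located minimum. In the calculation, from the boat path to the chair path the barrier in electronic energy above the reactant at its lowest located minimum at ωB97M-V/def2-TZVP//B3LYP-D3(BJ)/def2-SVP in the gas phase goes down by 4.4 kcal/mol, from 36.8 kcal/mol to 32.4 kcal/mol. On the verdict, the chair path is favoured over the boat path, of the paths computed.

Now the saddle points themselves. For this comparison, by bond order is meant the Wiberg bond order in the IAO basis, by charge the IAO charge, at B3LYP-D3(BJ)/def2-SVP. Set side by side, the two paths are about the same in the mean share of their change in bond order that the two forming and breaking bonds have made, the charge on C9, the charge on O4, the charge on C8 and the charge on C1, all at the transition state.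

How evenly do the bond changes run on each path? The synchronicity at the boat transition state, 0.54, is smaller than that at the chair transition state, 0.61.

Two bonds carry the main change of connection. C9-C1 joins the carbon with the benzene ring to the end carbon of the other chain, and O4-C8 is the link between the oxygen and the methylene group. Which of them has come further on each path? At the chair transition state, O4-C8 is further along than C9-C1, and O4-C8 is further along than C9-C1 at the boat transition state.

Where along the reaction does each saddle point stand? The transition state is central in both paths.

What lies beyond the saddle points? Both paths end in `[CH2:8]=[CH:7][CH2:1][C@@H:9]([CH:5]=[O:4])c1cccc(OC)c1`. There C9 carries a hydrogen, the benzene ring, C5 and C1, C5-O4 is the double bond of an aldehyde, and the three-carbon chain C1, C7, C8 ends in a double bond. For the energy of that change, the reaction energy in electronic energy between the reactant and the product, each at its lowest located minimum at ωB97M-V/def2-TZVP//B3LYP-D3(BJ)/def2-SVP in the gas phase on the boat path, -14.1 kcal/mol, and that on the chair path, -14.1 kcal/mol, are about the same.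

And the two barriers at the level used for the geometries? The barrier in electronic energy above the reactant at its lowest located minimum at B3LYP-D3(BJ)/def2-SVP in the gas phase on the boat path, 29.9 kcal/mol, is higher than that on the chair path, 26.7 kcal/mol.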